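What does replacing the tert-butyl group on this ring by a cyano group do to the barrier of the proton transfer through one water molecule, and which distance at the transition state goes with that barrier?

The tert-butyl member as drawn is `CC(C)(C)c1cc[nH:2][c:8](=[O:5])n1.[OH2:3]>>CC(C)(C)c1cc[n:2][c:8]([OH:5])n1.[OH2:3]`. H2-N2 breaks and H2-O3 forms; O3-H3 breaks and O5-H3 forms, in the same step. C8-O5 drops to a single bond. The cyano member, `N#Cc1cc[nH:2][c:8](=[O:5])n1`, differs from `CC(C)(C)c1cc[nH:2][c:8](=[O:5])n1` in that one group and in nothing else. The group stands on a ring carbon that neither gains nor loses a bond. That carbon lies opposite N2, and the unlabelled ring nitrogen separates it from C8. The change sits further off: on no reacting atom and next to none. How far does a group at that distance reach into the barrier? What becomes of the four bonds in play at the transition state? Where does the step end?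

Here the level is ωB97M-V/def2-TZVP//B3LYP-D3(BJ)/ma-def2-SVP (with p functions on hydrogen) in a conductor-like polarizable continuum model of water, energies are told in electronic energy and a barrier is measured from the separated molecules, save where something else is named; the geometries were optimised in that medium too. Computed for both rings, going from the cyano member to the tert-butyl member raises the barrier in electronic energy above the separated molecules at ωB97M-V/def2-TZVP//B3LYP-D3(BJ)/ma-def2-SVP (with p functions on hydrogen) in a conductor-like polarizable continuum model of water by 1.9 kcal/mol, from 9.8 kcal/mol to 11.7 kcal/mol.

Now the transition states, bond by bond. The group stands opposite N2. The bond to ask about then is H2-N2, and H2-N2 at the transition state of the cyano member, 1.43 Å, is longer than that bond at the transition state of the tert-butyl member, 1.26 Å. H2 travels to O3, and H2-O3 at the transition state of the tert-butyl member, 1.25 Å, is longer than that bond at the transition state of the cyano member, 1.12 Å. What of O3-H3, the bond that the water molecule gives up? O3-H3 at the transition state of the cyano member, 1.09 Å, is shorter than that bond at the transition state of the tert-butyl member, 1.26 Å. Then H3 reaches O5, and O5-H3 at the transition state of the tert-butyl member, 1.18 Å, is shorter than that bond at the transition state of the cyano member, 1.40 Å.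

How far have the bonds come, and how evenly? Bond orders are Wiberg bond orders in the IAO basis, at B3LYP-D3(BJ)/ma-def2-SVP (with p functions on hydrogen). The mean share of their change in bond order that the four forming and breaking bonds have made at the transition state of the cyano member, 48%, and that at the transition state of the tert-butyl member, 53%, are about the same. As for evenness, the synchronicity at the transition state of the tert-butyl member, 0.95, is larger than that at the transition state of the cyano member, 0.81. Bond by bond, at the transition state of the cyano member, H2-O3 is further along than O3-H3, and at the transition state of the cyano member, O3-H3 is less advanced than H2-N2. At the transition state of the cyano member, O3-H3 and O5-H3 are about equally far along. The transition state is central in both members.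

As computed for the end of the step, the reaction energy in electronic energy between the separate, relaxed molecules of the two sides at ωB97M-V/def2-TZVP//B3LYP-D3(BJ)/ma-def2-SVP (with p functions on hydrogen) in a conductor-like polarizable continuum model of water for the tert-butyl member, 4.7 kcal/mol, is higher than that for the cyano member, 3.2 kcal/mol. With the energies taken at the level of the geometries, the barrier in electronic energy above the separated molecules at B3LYP-D3(BJ)/ma-def2-SVP (with p functions on hydrogen) in a conductor-like polarizable continuum model of water for the cyano member, 8.6 kcal/mol, is lower than that for the tert-butyl member, 10.4 kcal/mol.

Does the barrier go along with one of these distances at the transition state?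

In this pair the lower barrier in electronic energy above the separated molecules at ωB97M-V/def2-TZVP//B3LYP-D3(BJ)/ma-def2-SVP (with p functions on hydrogen) in a conductor-like polarizable continuum model of water goes with the shorter O3-H3 distance at the transition state.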